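In the step `Cl/[CH:9]=[CH:5]/[CH:4]=[CH2:6].C[C:3]1=[CH:2]CCC1=O>>C[C@:3]12C(=O)CC[C@H:2]1[CH2:6][CH:4]=[CH:5][C@@H:9]2Cl`, which bonds are made, which are gone, and what does each molecule bring to them?

As drawn, from left to right, this step is a Diels-Alder reaction.

C6-C2 and C9-C3 are the two bonds to be made; no link between two atoms is gone, and the other changes are changes of bond order. C5-C9, C4-C6 and C2-C3 each drop to a single bond, and C4-C5 rises to a double bond. Two molecules stand on the left. The diene `[CH2:6]=[CH:4]/[CH:5]=[CH:9]/Cl` is an open chain of four carbons, C9, C5, C4 and C6, with chlorine on C9 and a methylene end at C6. The dienophile `C[C:3]1=[CH:2]CCC1=O` is a five-membered ring ketone with its ring double bond between C2 and C3; C3 carries a methyl group and is bonded to the carbonyl carbon, while C2 carries one hydrogen. One molecule stands on the right, the bicycle `C[C@:3]12C(=O)CC[C@H:2]1[CH2:6][CH:4]=[CH:5][C@@H:9]2Cl`: a new six-membered ring of C3, C2, C6, C4, C5 and C9 shares C2-C3 with the five-membered ketone ring. In it, C9 carries the chlorine and one hydrogen, and C6 is a ring methylene between C2 and C4. The drawing fixes the configuration at C2, C3 and C9.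

A reaction energy is the difference between the separate, relaxed molecules of the two sides; the comparison is of electronic energies in the gas phase; both levels are run on one set of geometries, from B3LYP-D3(BJ)/def2-SVP. From B3LYP/def2-SVP to B3LYP-D3(BJ)/def2-SVP this step's reaction energy goes from -24.0 kcal/mol to -36.3 kcal/mol; that is a shift of -12.3 kcal/mol. Within the class, over 4,069 counted steps, the shift has its median at -9.3 kcal/mol; -11.3 kcal/mol to -7.7 kcal/mol holds eight of ten; this step, one of those counted, lies under that span. For a further step in this class, the reaction energy at B3LYP-D3(BJ)/def2-SVP is estimated as the one at B3LYP/def2-SVP less 9.3 kcal/mol, usually to within 2.0 kcal/mol (how far that span reaches from its median); it is the shift's spread that the margin measures: how near either level comes to the true value is another matter. Worked on this step, -24.0 kcal/mol less 9.3 kcal/mol makes -33.3 kcal/mol, against -36.3 kcal/mol at B3LYP-D3(BJ)/def2-SVP; the difference, 3.0 kcal/mol, is outside the margin.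

How often such an estimate holds was counted on some computed cases of the class; for further cases it may hold less often.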